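`F[C:3]Cl.C[SiH:1](C)c1ccccc1Cl`

Two atoms carry this step. C3 bears one fluorine, one chlorine and nothing else. Si1 bears two methyl groups, H1 and a benzene ring with a chlorine on the ring carbon next to the one bound to silicon. Drawn out, the step is `F[C:3]Cl.C[SiH:1](C)c1ccccc1Cl>>C[Si:1](C)(c1ccccc1Cl)[C@@H:3](F)Cl`.

The step drawn here, read from left to right, is an insertion of a singlet carbene into the Si-H bond of a hydrosilane.

Which bonds change? C3-Si1 forms and C3-H1 forms, while Si1-H1 breaks. H1 starts on Si1 and ends on C3, and Si1 ends up bonded to C3. In the product, C3 carries fluorine, chlorine, the former H1 and Si1.

The saddle point of this step and the minima on both sides were optimised at B3LYP-D3(BJ)/def2-SVP, and each other level here is a single point on those geometries. How high is the barrier of this one saddle point at each level, and how far apart do the numbers lie?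

The setting, unless another is named: electronic energy, B3LYP-D3(BJ)/def2-SVP, the gas phase, with a barrier measured from the separated molecules. The step has a barrier of 2.6 kcal/mol in electronic energy above the separated molecules at B3LYP-D3(BJ)/def2-SVP in the gas phase.

What does PBE0-D3(BJ)/def2-SVP give on the same geometries? The calculation finds a barrier of 0.0 kcal/mol in electronic energy above the separated molecules at PBE0-D3(BJ)/def2-SVP//B3LYP-D3(BJ)/def2-SVP in the gas phase, and beside it stands a barrier of 6.2 kcal/mol in electronic energy above the complex of the two partners at PBE0-D3(BJ)/def2-SVP//B3LYP-D3(BJ)/def2-SVP in the gas phase. The depth of the complex is no sharp number here: in a double-zeta basis close partners borrow each other's basis functions, and that lowers both the complex and the transition state by a few kcal/mol against the separated molecules.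

What of M06-2X/def2-TZVP and ωB97X-D/def2-TZVP? On the same geometries, the step has a barrier of 4.2 kcal/mol in electronic energy above the separated molecules at M06-2X/def2-TZVP//B3LYP-D3(BJ)/def2-SVP in the gas phase. The remaining level brings a barrier of 6.3 kcal/mol in electronic energy above the separated molecules at ωB97X-D/def2-TZVP//B3LYP-D3(BJ)/def2-SVP in the gas phase.

What separates the two sides of the reaction? The optimised structures give a reaction energy that comes to -75.1 kcal/mol in electronic energy between the separate, relaxed molecules of the two sides at B3LYP-D3(BJ)/def2-SVP in the gas phase. Next comes a reaction energy that comes to -79.3 kcal/mol in electronic energy between the separate, relaxed molecules of the two sides at PBE0-D3(BJ)/def2-SVP//B3LYP-D3(BJ)/def2-SVP in the gas phase. Beside these stand a reaction energy that comes to -74.4 kcal/mol in electronic energy between the separate, relaxed molecules of the two sides at M06-2X/def2-TZVP//B3LYP-D3(BJ)/def2-SVP in the gas phase and a reaction energy that comes to -72.3 kcal/mol in electronic energy between the separate, relaxed molecules of the two sides at ωB97X-D/def2-TZVP//B3LYP-D3(BJ)/def2-SVP in the gas phase.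

How far does each single point stand from the level of the geometry? Taking the levels in the same order, going from B3LYP-D3(BJ)/def2-SVP to PBE0-D3(BJ)/def2-SVP//B3LYP-D3(BJ)/def2-SVP, in electronic energy in the gas phase, lowers the barrier, counted from the separated molecules, by 2.6 kcal/mol. Next, going from B3LYP-D3(BJ)/def2-SVP to M06-2X/def2-TZVP//B3LYP-D3(BJ)/def2-SVP, in electronic energy in the gas phase, raises the barrier, counted from the separated molecules, by 1.6 kcal/mol. And finally, going from B3LYP-D3(BJ)/def2-SVP to ωB97X-D/def2-TZVP//B3LYP-D3(BJ)/def2-SVP, in electronic energy in the gas phase, raises the barrier, counted from the separated molecules, by 3.7 kcal/mol.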